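Bonds to account for in `C[C:4]#[CH:6].Fc1ccccc1[S:5][OH:7]>>C[C:4](=[CH2:6])[S@:5](c1ccccc1F)=[O:7]`: C6-H7 and C4-S5 form, O7-H7 breaks. The step drawn here, read from left to right, is a syn addition of a sulfenic acid to an alkyne over five centres, giving the vinyl sulfoxide. The alkyne `[CH:6]#[C:4]C` is a three-carbon chain: C6 is the terminal carbon and carries one hydrogen, C4 is the internal carbon and carries the methyl group. The sulfenic acid `[OH:7][S:5]c1ccccc1F` has a benzene ring on S5, with a fluorine on the ring carbon next to the one bonded to sulfur. S5 has a single bond to O7, and O7 carries H7, the one hydrogen that moves. Note to self: the pairing is crosswise, with H7 going to terminal C6 and S5 going to internal C4. In the product C6-C4 is a double bond where the alkyne had a triple bond. C6 is now a methylene end holding the former H7, C4 holds the methyl group and S5, and S5 is a stereocentre, drawn with its aryl ring, C4 and a double bond to O7. The geometries come from B3LYP-D3(BJ)/def2-SVP; the barriers, electronic energies in the gas phase, count from the separated molecules. This step's barrier reads 14.2 kcal/mol at M06-2X/def2-TZVP and 13.1 kcal/mol at ωB97M-V/def2-TZVP, a move by -1.1 kcal/mol. Computed alike, 338 steps of its class show a median move of -0.6 kcal/mol; eight of ten of those steps lie between -1.1 kcal/mol and -0.3 kcal/mol: this step lies at the lower edge of that span. On a next step computed alike the M06-2X/def2-TZVP barrier and the class's median together estimate the barrier that ωB97M-V/def2-TZVP would give, allowance 0.5 kcal/mol: in the class itself that held for eight of ten or more of the steps. Left as they are, this step's two barriers are 1.1 kcal/mol apart; adding the median gives 13.6 kcal/mol and leaves 0.5 kcal/mol: within the allowance. This step belongs to the 338 steps counted.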